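In `N#CC[N:4]=[N+:3]=[N-:8].C[C:9](C)=[CH:5]C=O>>C[C:9]1(C)[N:4](CC#N)[N:3]=[N:8][C@H:5]1C=O`, two bonds have to be made, N4-C9 and N8-C5, and no bond is cut outright. N4-N3 drops to a single bond, and C9-C5 drops to a single bond. In the azide the nitrogen chain runs N4, N3, N8. N4 carries the cyanomethyl group, N3 stands in the middle with a formal positive charge, and N8 is the end atom with a formal negative charge. In the other molecule, C9 carries two methyl groups and C5 carries one hydrogen and the formyl group, whose carbonyl stands beside the C9-C5 double bond.

Which end goes where can be read from the drawn product. The substituted nitrogen N4 joins the dimethyl carbon C9, and the terminal nitrogen N8 joins C5, the carbon with the formyl group. The product as drawn is a triazoline, a five-membered ring that runs C9, N4, N3, N8, C5 and back to C9. N4 now has three single bonds, to C9, to N3 and to the methylene carbon of the cyanomethyl group, and the drawing of the product bears no formal charges. N3-N8 is drawn as a double bond on both sides of the arrow. C5 is a stereocentre in the product, with hydrogen, the formyl group, C9 and N8 on it.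

At the saddle point the reacting atoms form a ring of five atoms, and the carbonyl of the formyl group is s-cis to the reacting C9-C5 double bond. How high is that saddle point?

Each number in a solvent rests on single points at the gas-phase geometries, in electronic energy at B3LYP-D3(BJ)/def2-SVP, and is set against the gas phase; the barrier is counted from the complex of the two partners; up to 0.5 kcal/mol counts as about the same. For this ring closure the calculation finds a barrier of 18.3 kcal/mol in the gas phase. With the conductor-like model, acetonitrile lowers the barrier by 0.4 kcal/mol; toluene lowers it by 0.1 kcal/mol: both count as about the same as in the gas phase. The formyl group on C5 and the cyano group on the side chain of N4 stand unchanged in the drawn product. With SMD, acetonitrile lowers the barrier by 0.6 kcal/mol; toluene lowers it by 0.3 kcal/mol: the second counts as about the same as in the gas phase. For each solvent the two continuum models, the conductor-like one and SMD, give barriers within 0.5 kcal/mol of each other. Charges are IAO charges. The labelled atoms are N4, N3 and N8 of the azide and C9 and C5 of the other molecule as drawn; at them N4-C9 and N8-C5 form, N4-N3 and C9-C5 drop to single bonds, and N3-N8 stays drawn double. At the transition state the labelled atoms bear 0.22 e less charge, signs aside, than at the reactant end of the path. Take 100 steps computed alike whose labelled atoms bear over 0.10 e less charge, signs aside, at the transition state: acetonitrile in the conductor-like model lowers the barrier in 31 of them, leaves it about the same in 36 and raises it in 33; this step is among the 36 with about the same barrier; in SMD acetonitrile lowers this step's barrier.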